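What happens to the bonds at each reacting atom in the step `CN(C)C(=O)[C@@:9]12O[C@@H:4]([CH:7]=[CH:3]1)[C:8](C(F)(F)F)=[C:5]2C(F)(F)F>>CN(C)C(=O)[c:9]1o[cH:4][c:8](C(F)(F)F)[c:5]1C(F)(F)F.[CH:3]#[CH:7]`, and what stands on its two sides?

C9, the partner of C3 in one breaking bond, carries the dimethylamide group through the amide carbonyl carbon; C4, the partner of C7 in the other, carries one hydrogen. Next to them, C5 and C8 each bear a trifluoromethyl group, while C3 and C7 each bear one hydrogen.

The step drawn here, read from left to right, is a retro-Diels-Alder loss of an alkyne from a 7-oxanorbornadiene to a furan.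

On the left stands one molecule, `CN(C)C(=O)[C@:9]12[CH:3]=[CH:7][C@H:4](O1)[C:8](C(F)(F)F)=[C:5]2C(F)(F)F`. Its oxygen bridges C9 and C4, and two carbon paths also link these atoms: one runs through C5 and C8, the other through C3 and C7. Each path holds a carbon-carbon double bond, C5-C8 in the one and C3-C7 in the other. On the right stand two molecules. One is the furan `CN(C)C(=O)[c:9]1o[cH:4][c:8](C(F)(F)F)[c:5]1C(F)(F)F`, a ring of five atoms, one of them oxygen. Round that ring the atoms run oxygen, C9, C5, C8, C4, and back to oxygen. The other is the alkyne `[CH:3]#[CH:7]`, built from C3 and C7.

Two bonds are gone on the product side: C9-C3 breaks, and C4-C7 breaks. No bond joins two atoms that stood apart in the reactant. In the drawn furan, C9-C5 rises to a double bond. C8-C4 rises to a double bond as well. C5-C8 drops to a single bond. C3-C7, double in the reactant, is a triple bond in the alkyne.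

Each reaction energy is taken between the separate, relaxed molecules of the two sides; all energies are electronic energies in the gas phase; one set of geometries, optimised at B3LYP-D3(BJ)/def2-SVP, serves both levels. This step's reaction energy reads 17.9 kcal/mol at B3LYP-D3(BJ)/def2-SVP and 11.0 kcal/mol at B3LYP-D3(BJ)/def2-TZVP; that is a shift of -6.9 kcal/mol. In this class, with 242 steps counted, the shift has its median at -4.5 kcal/mol; -6.1 kcal/mol to -3.8 kcal/mol holds eight of ten; among those counted, this step lies under that span. With a further step of this class in hand, take 4.5 kcal/mol off the value at B3LYP-D3(BJ)/def2-SVP, and the result estimates its reaction energy at B3LYP-D3(BJ)/def2-TZVP; the margin is 1.6 kcal/mol (how far the span above reaches from its median); such a margin covers the move from one level to the other and says nothing of the error left at the second. Applied to this step, the rule turns 17.9 kcal/mol into 13.4 kcal/mol (less 4.5 kcal/mol); the calculation at B3LYP-D3(BJ)/def2-TZVP has 11.0 kcal/mol, 2.4 kcal/mol away, outside the margin.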